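A: The ring to look at is `CO[C:9](=O)[C@@:6]1(C)[CH:1]=[CH:5][C:2]([N+](=O)[O-])=[CH:7]1`. It is a five-membered carbon ring. Its two double bonds are C1-C5 and C2-C7. C6 is the one saturated ring atom, and it carries a methyl group and an ester group, the ester bound through its carbonyl carbon C9. The nitro group sits on C2.

B: What stands next to C6?

A: C1 and C7, each bearing one hydrogen. C7 is bonded directly to C2, the carbon with the nitro group. C1 is bonded to C5, and C5 in turn to C2.

B: That gives C9 two neighbouring ring carbons to go to. What does each move do to the bonds?

A: The shift to the remote carbon is drawn as `CO[C:9](=O)[C@@:6]1(C)[CH:1]=[CH:5][C:2]([N+](=O)[O-])=[CH:7]1>>CO[C:9](=O)[C@@H:1]1[C:6](C)=[CH:7][C:2]([N+](=O)[O-])=[CH:5]1`. C9-C1 forms and C9-C6 breaks. C6-C7 rises to a double bond, and so does C5-C2. C1-C5 drops to a single bond, and so does C2-C7. C1 then holds its hydrogen and the ester group, while the methyl group stays on C6.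

B: And the other way?

A: The shift towards the group is drawn as `CO[C:9](=O)[C@@:6]1(C)[CH:1]=[CH:5][C:2]([N+](=O)[O-])=[CH:7]1>>CO[C:9](=O)[C@H:7]1[C:6](C)=[CH:1][CH:5]=[C:2]1[N+](=O)[O-]`. C9-C7 forms and C9-C6 breaks. C6-C1 rises to a double bond, and so does C2-C5. C7-C2 drops to a single bond, and so does C5-C1. C7 then holds its hydrogen and the ester group, directly bonded to C2 with its nitro group.

B: Both moves break C9-C6, and they part at the atom that receives C9. Two questions are open. What do the two bonds at C9 look like at each saddle point? How high is each barrier above the shared reactant?

A: Start with the remote carbon. The optimised structure has lengths of 1.89 Å for C9-C1 and 1.90 Å for C9-C6 at the transition state of the shift to the remote carbon path.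

B: And towards the group?

A: The calculation finds lengths of 1.93 Å for C9-C7 and 1.93 Å for C9-C6 at the transition state of the shift towards the group path. Bond orders are Wiberg bond orders in the IAO basis, at B3LYP-D3(BJ)/def2-SVP.

B: Where along its path does each saddle point stand?

A: On that question, the transition state is central in both paths.

B: Now the energies. What are the two barriers?

A: For the energies, the level is ωB97M-V/def2-TZVP//B3LYP-D3(BJ)/def2-SVP in the gas phase and the energies are given in electronic energy, unless something else is named; a barrier is counted from the reactant at its lowest located minimum. In the calculation, from the shift towards the group path to the shift to the remote carbon path the barrier in electronic energy above the reactant at its lowest located minimum at ωB97M-V/def2-TZVP//B3LYP-D3(BJ)/def2-SVP in the gas phase goes up by 1.5 kcal/mol, from 28.0 kcal/mol to 29.5 kcal/mol.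

B: What does that mean for the fork?

A: The shift towards the group path is favoured over the shift to the remote carbon path, of the paths computed.

B: What do the two saddle points look like side by side, beyond the lengths at C9?

A: The two paths are about the same in the C9-C6 distance, the mean share of their change in bond order that the two forming and breaking bonds have made and the synchronicity, all at the transition state.

B: Then look at where each path ends. The two products differ in the carbon that holds the ester group, C1 in one and C7 in the other, and in the partner of C6 in its double bond. What do those two end points give?

A: The reaction energy in electronic energy between the reactant and the product, each at its lowest located minimum at ωB97M-V/def2-TZVP//B3LYP-D3(BJ)/def2-SVP in the gas phase on the shift towards the group path, -5.4 kcal/mol, is lower than that on the shift to the remote carbon path, -2.8 kcal/mol.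

B: And the barriers from the geometry calculation alone?

A: The barrier in electronic energy above the reactant at its lowest located minimum at B3LYP-D3(BJ)/def2-SVP in the gas phase on the shift towards the group path, 25.5 kcal/mol, is lower than that on the shift to the remote carbon path, 27.2 kcal/mol.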